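Bonds to make and bonds to change in `C[CH:3]=[C:5]=O.O=[C:7]=[CH:2]C(F)(F)F>>C[C@H:3]1[C:5](=O)[C@H:2](C(F)(F)F)[C:7]1=O`: C3-C7, C5-C2, C3-C5 and C2-C7. The step drawn here, read from left to right, is a [2+2] cycloaddition of two ketenes to a cyclobutane-1,3-dione.

Left side, two ketenes, `C[CH:3]=[C:5]=O` and `O=[C:7]=[CH:2]C(F)(F)F`, and nothing else: no catalyst, no third reagent in the drawing. In the methyl ketene, C3 carries the methyl group and a hydrogen and is doubly bonded to C5, the carbonyl carbon. In the other ketene, C2 carries the trifluoromethyl group and a hydrogen and is doubly bonded to C7, again the carbonyl carbon. So each ketene brings one carbon-carbon double bond to the step, plus a carbon-oxygen double bond that is drawn as a double bond on both sides.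

Note to self on the pairing, because it crosses over. C3-C7 forms between the substituted carbon of the methyl ketene and the carbonyl carbon of the other ketene. C5-C2 forms between the carbonyl carbon of the methyl ketene and the substituted carbon of the other ketene. C3-C5 drops to a single bond. C2-C7 drops to a single bond. No bond breaks outright, and no atom leaves: everything in both ketenes ends up in one molecule.

New in `C[C@H:3]1[C:5](=O)[C@H:2](C(F)(F)F)[C:7]1=O` is a four-membered ring of carbons, running C3, C5, C2, C7, with the carbonyl carbons C5 and C7 opposite each other. C3 now bears its methyl group and hydrogen as a saturated ring carbon, C2 its trifluoromethyl group and hydrogen, and the drawing specifies the configuration at both.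

B3LYP-D3(BJ)/def2-SVP for energies, geometries and harmonic frequencies alike, ideal gases at 298.15 K and 1 atm each; in this class two molecules meet at the saddle point, and barriers count from the separated molecules. A Gibbs free energy of activation adds to the electronic barrier the changes in zero-point energy, thermal enthalpy and, times minus the temperature, entropy. A correction of +14.5 kcal/mol leads from 12.6 kcal/mol in electronic energy to 27.1 kcal/mol in free energy. Two molecules become one unit at the saddle point, so free motion turns into vibration: the entropy term alone comes to +13.5 kcal/mol. In the 99 reactions counted for this class the median correction is +13.8 kcal/mol, four in five from +12.9 kcal/mol to +14.7 kcal/mol; here it lies inside that range. For a further reaction of the class: its electronic barrier plus 13.8 kcal/mol, margin 0.9 kcal/mol: enough in at least four of five counted reactions. 12.6 kcal/mol plus 13.8 kcal/mol makes 26.4 kcal/mol; computed: 27.1 kcal/mol; the gap, 0.7 kcal/mol, lies inside the margin.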